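The groups at the reacting atoms can be read straight off the reaction as drawn: `CO[CH:4]=[C:3]=O.CC(C)[C:2](C)=[C:8]=O>>CO[C@H:4]1[C:3](=O)[C@:2](C)(C(C)C)[C:8]1=O`. As drawn, from left to right, this step is a [2+2] cycloaddition of two ketenes to a cyclobutane-1,3-dione. One ketene, `CO[CH:4]=[C:3]=O`, carries a methoxy group and one hydrogen on C4, its outer carbon. C4 is doubly bonded to the central carbon C3, and C3 is doubly bonded to its oxygen. The partner, `C[C:2](=[C:8]=O)C(C)C`, has two carbon groups on its outer carbon: C2 carries a methyl group and an isopropyl group. C2 is doubly bonded to the central carbon C8, which is doubly bonded to its own oxygen. The outer carbons therefore differ in what they bear, oxygen and hydrogen on C4 and two carbon groups on C2, while the central carbons C3 and C8 bear nothing beyond their oxygens.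

Two bonds form, and each joins the outer carbon of one ketene to the central carbon of the other. C4-C8 links the carbon with the methoxy group to the central carbon of the partner. C3-C2 links the central carbon of the methoxy ketene to the carbon with the methyl and isopropyl groups. C4-C3 drops to a single bond, and C2-C8 drops to a single bond. The product holds a new ring of four carbons, running C4, C3, C2, C8 and back to C4. In it C3 and C8 are ketone carbons opposite each other, C4 bears the methoxy group and its hydrogen, and C2 bears the methyl and isopropyl groups.

Geometries from B3LYP-D3(BJ)/def2-SVP; on them electronic energies in the gas phase, barriers from the separated molecules. From B3LYP-D3(BJ)/def2-SVP to ωB97M-V/def2-TZVP this step's barrier goes from 12.9 kcal/mol to 18.2 kcal/mol: by +5.3 kcal/mol. The class's own record, 99 steps computed alike: a median move of +4.6 kcal/mol, eight of ten from +3.6 kcal/mol to +5.9 kcal/mol: this step lies inside that span. In eight of ten or more of these steps the class's median, added to the barrier at B3LYP-D3(BJ)/def2-SVP, gave the barrier at ωB97M-V/def2-TZVP to within 1.3 kcal/mol: on a next step of the class computed alike allow for that much. For this step the sum is 17.5 kcal/mol and the barrier at ωB97M-V/def2-TZVP 18.2 kcal/mol: 0.7 kcal/mol apart, within the allowance.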